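`C[Se@:8](=[O:3])[C:7](C)(C)[CH2:2]C1CCC1`

The bonds H2-O3, H2-C2 and C7-Se8 are the ones at stake in `C[Se@:8](=[O:3])[C:7](C)(C)[CH2:2]C1CCC1>>C[Se:8][OH:3].C[C:7](C)=[CH:2]C1CCC1`. The step drawn here, read from left to right, is a selenoxide syn elimination. The reactant is a selenoxide: Se8 bears a methyl group, O3 through a double bond, and C7, and it is drawn as a stereocentre with a defined configuration. C7 carries two methyl groups besides Se8 and C2. C2 is a methylene carbon: it holds H2, another hydrogen and a cyclobutyl group, attached through one carbon of that four-membered ring. H2-O3 forms, while H2-C2 and C7-Se8 break. H2 passes from C2 to O3, and the bond from O3 to selenium is drawn double on the left and single on the right. C2-C7 rises to a double bond. Two molecules result. One is a selenium compound in which Se8 holds its methyl group and the hydroxyl group made of O3 and the former H2. The other is an alkene: C7 bears two methyl groups at one end of the double bond, and C2 bears one hydrogen and the cyclobutyl group at the other. Barriers are told in electronic energy, at B3LYP-D3(BJ)/def2-SVP; as its zero a barrier has the reactant at its lowest located minimum; a solvent model enters by single points alone, on the geometries optimised in the gas phase. This step's barrier is 17.2 kcal/mol in the gas phase and 18.3 kcal/mol in a conductor-like polarizable continuum model of toluene; the shift with the change of medium is +1.1 kcal/mol. Across the 134 steps counted in this class, the shift of the barrier has +1.1 kcal/mol as its median and +0.4 kcal/mol to +1.5 kcal/mol as the span of eight in ten; this step is one of the counted; it lies within that span. For a further step that belongs to this class, the class's rule gives that step's barrier in the conductor-like model of toluene as the one in the gas phase plus 1.1 kcal/mol, in most cases within 0.7 kcal/mol (so far does the span reach from its median); that margin is on the change of medium alone; the margin of this class is larger than half of its median shift (0.7 kcal/mol against 1.1 kcal/mol): in eight of ten counted steps the barrier shifts the same way, by +0.4 kcal/mol at one end and +1.5 kcal/mol at the other. Put to this step, the rule gives 17.2 kcal/mol plus 1.1 kcal/mol, or 18.3 kcal/mol: to the tenth the barrier computed in the conductor-like model of toluene; had nothing been added, 1.1 kcal/mol would lie between the two.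

How often such an estimate holds was counted on some computed cases of the class; for further cases it may hold less often.

B3LYP-D3(BJ)/def2-SVP puts this step's gas-phase barrier too low: on the same geometries ωB97M-V/def2-TZVP gives 25.3 kcal/mol.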